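In the reaction as drawn, `FC(F)[C:2]#[N+:5][S-:6].CC[C:3](C=O)=[CH2:1]>>CC[C@:3]1(C=O)[C:2](C(F)F)=[N:5][S:6][CH2:1]1`, the groups at the reacting atoms can be read straight off: a difluoromethyl group on C2, and an ethyl group and a formyl group on C3. The step drawn here, read from left to right, is a 1,3-dipolar cycloaddition of a nitrile sulfide to an alkene.

The first partner, `FC(F)[C:2]#[N+:5][S-:6]`, has a three-atom chain of C2, N5 and S6. C2 is triply bonded to N5, N5 carries the formal plus charge, and S6 carries the formal minus charge and stands at the end of the chain. The carbon of the difluoromethyl group is bonded directly to C2 and bears two fluorines and one hydrogen. The second partner, `CC[C:3](C=O)=[CH2:1]`, is an alkene whose two ends differ as drawn. C1 is a bare methylene end with two hydrogens. C3 bears no hydrogen. The formyl carbon is bonded directly to C3 and carries the oxygen and one hydrogen, and the ethyl group is joined to C3 through its methylene carbon.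

Two bonds form in this step. The new bond C2-C3 joins the carbon of the chain to the alkene carbon that bears both groups, and the new bond S6-C1 joins the sulfur to the methylene end. C2-N5 drops to a double bond, and C3-C1 drops to a single bond. The product, `CC[C@@:3]1(C=O)[CH2:1][S:6][N:5]=[C:2]1C(F)F`, holds a new five-membered ring of three carbons, one nitrogen and one sulfur, and it carries no formal charges. C3 is now a stereocentre bearing the ethyl group and the formyl group.

Electronic energies in the gas phase, barriers from the complex of the two partners; both levels on geometries from B3LYP-D3(BJ)/def2-SVP. At B3LYP-D3(BJ)/def2-SVP the saddle point lies 1.7 kcal/mol below the separated molecules and above the complex to which they first bind, 10.8 kcal/mol below them: the barriers here count from that complex. The depth of the complex is no sharp number here: in a double-zeta basis close partners borrow each other's basis functions, and that lowers both the complex and the transition state by a few kcal/mol against the separated molecules. This step's barrier is 9.1 kcal/mol at B3LYP-D3(BJ)/def2-SVP and 11.0 kcal/mol at ωB97M-V/def2-TZVP: it moves by +1.9 kcal/mol. In its class, 667 steps computed alike, the same change comes to +2.8 kcal/mol in the median and to between +1.7 kcal/mol and +4.0 kcal/mol in eight of ten: this step lies inside that span. Add the class's median to a barrier at B3LYP-D3(BJ)/def2-SVP: in eight of ten or more of these steps the sum lay within 1.2 kcal/mol of the barrier at ωB97M-V/def2-TZVP; on a next step of the class allow for as much. For this step too the sum came within the allowance: 11.9 kcal/mol, 0.9 kcal/mol from its barrier at ωB97M-V/def2-TZVP; taken as it is, the barrier at B3LYP-D3(BJ)/def2-SVP misses that at ωB97M-V/def2-TZVP by 1.9 kcal/mol; this step is itself among the 667 steps counted.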